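`C[C:4]1=[CH:2][CH:9]=[CH:8]C1.FC(F)(F)[CH:1]=[O:7]>>C[C@@:4]12C[C@@H:8]([CH:9]=[CH:2]1)[C@H:1](C(F)(F)F)[O:7]2`

`CO[C:4]1=[CH:2][CH:9]=[CH:8]C1.FC(F)(F)[CH:1]=[O:7]>>CO[C@:4]12C[C@H:8]([CH:9]=[CH:2]1)[C@@H:1](C(F)(F)F)[O:7]2`

Each of the two reactions drawn here, read from left to right, is a hetero-Diels-Alder reaction of a diene with a heterodienophile.

Both the methyl member and the methoxy member share one partner, the aldehyde whose carbon C1 carries a trifluoromethyl group and is double-bonded to O7. Both also share one diene skeleton: a five-membered carbon ring holding C4, C2, C9 and C8, closed by an unlabelled methylene carbon that links C8 to C4. The ring's double bonds are drawn at C2-C4 and C8-C9, and C4 and C8 stand at the ends of the diene. In each reaction two bonds form, C8-C1 and C4-O7. C2-C4 drops to a single bond, C8-C9 drops to a single bond, C1-O7 drops to a single bond, and C9-C2 rises to a double bond. The one group changed is the substituent on C4: a methyl group in the methyl member, and a methoxy group, attached through its oxygen, in the methoxy member. That atom is one of the two diene ends, so the changed group stands directly on a reacting atom. Each product is a bicyclic ether with a six-membered ring of C4, C2, C9, C8, C1 and O7, bridged across C4 and C8 by the methylene carbon.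

The geometries come from B3LYP-D3(BJ)/def2-SVP for both levels; the zero of both barriers is the separated molecules; gaps of 1.0 kcal/mol or less are left uncalled; all barriers here are electronic energies in the gas phase. At M06-2X/def2-TZVP the barrier is 9.4 kcal/mol for the methyl member and 5.4 kcal/mol for the methoxy member; the methoxy member's is the lower by 4.0 kcal/mol. The methyl member's barrier stands at 8.6 kcal/mol and the methoxy member's at 4.9 kcal/mol at ωB97M-V/def2-TZVP; between the two lies a gap of 3.7 kcal/mol, the methoxy member being the lower. Between M06-2X/def2-TZVP and ωB97M-V/def2-TZVP the two barriers move by -0.8 kcal/mol (the methyl member) and -0.5 kcal/mol (the methoxy member); the gap between the two, counted as the methoxy member's barrier less the methyl member's, changes from -4.0 kcal/mol to -3.7 kcal/mol, by 0.3 kcal/mol. Taking the counted pairs of the class together, 527 pairs of 530 reactions, a gap moves by 0.2 kcal/mol in the median where a barrier moves by 0.5 kcal/mol (sizes alone), and by 0.4 kcal/mol or less in eight pairs of ten; among the 379 pairs with a called gap at M06-2X/def2-TZVP the order is the same at ωB97M-V/def2-TZVP for 361, the other way round for none and too close to call for 18; the count takes in this pair too. Should a further pair of this class come up, what the gap is at M06-2X/def2-TZVP serves as the estimate at ωB97M-V/def2-TZVP, and eight of ten stay within 0.4 kcal/mol of that; a barrier by itself moves by 0.5 kcal/mol in the median, at least twice as far as a gap (0.2 kcal/mol); the 0.4 kcal/mol comes from the spread of the gaps' moves and says nothing of the error of either level. This pair's gap moves by 0.3 kcal/mol, within the allowance of 0.4 kcal/mol; the pair's order holds: the methoxy member has the lower barrier at M06-2X/def2-TZVP and at ωB97M-V/def2-TZVP.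

How often such an estimate holds was counted on some computed cases of the class; for further cases it may hold less often.

Each member's transition state is the exo one; the endo paths are not compared here.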